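`C=CC[N:4]=[N+:9]=[N-:2].c1cc(C[C:7]#[CH:1])co1>>C=CC[n:4]1[n:9][n:2][c:7](Cc2ccoc2)[cH:1]1`

`C=CC[N:4]=[N+:9]=[N-:2].FC(F)(F)OC[C:7]#[CH:1]>>C=CC[n:4]1[n:9][n:2][c:7](COC(F)(F)F)[cH:1]1`

Read from left to right, both reactions drawn here are of one class: each is a 1,3-dipolar cycloaddition of an azide to an alkyne.

The single change between the two structures is the group on the methylene carbon of the alkyne. The 3-furyl member has a furan ring there, joined through its carbon three. The trifluoromethoxy member has an oxygen there, and that oxygen carries a carbon with three fluorines. The other partner is allyl azide in both reactions. Its azide chain runs N4, N9, N2, with N4 bonded to the allyl chain and N2 at the open end. Each alkyne is a terminal one: C1 carries the hydrogen and C7 carries the methylene. Two bonds form in each reaction, N4-C1 and N2-C7. No bond breaks in the drawing. C1 stays bonded to C7, and N4, N9 and N2 stay linked in their chain, so a ring closes. The changed group stands on no reacting atom: it sits on the methylene next to C7, the carbon that takes the new bond to N2. The alkene of the allyl chain stays untouched. Each product is a triazole, a five-membered ring of N4, N9, N2, C7 and C1, with the allyl chain on N4, the hydrogen on C1, and the methylene with its group on C7.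

For either member a barrier is the height above the separated molecules; both levels use one set of geometries, optimised at B3LYP-D3(BJ)/def2-SVP; two barriers that lie 1.0 kcal/mol or less apart count as too close to call; every barrier below is an electronic energy in the gas phase.

The 3-furyl member's barrier stands at 13.3 kcal/mol and the trifluoromethoxy member's at 10.8 kcal/mol at B3LYP-D3(BJ)/def2-SVP; between the two lies a gap of 2.5 kcal/mol, the trifluoromethoxy member being the lower.

At ωB97M-V/def2-TZVP the calculation gives 19.4 kcal/mol for the 3-furyl member and 16.8 kcal/mol for the trifluoromethoxy member; between the two lies a gap of 2.6 kcal/mol, the trifluoromethoxy member being the lower.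

Going from B3LYP-D3(BJ)/def2-SVP to ωB97M-V/def2-TZVP, the barrier of the 3-furyl member moves by +6.1 kcal/mol, that of the trifluoromethoxy member by +6.0 kcal/mol; the gap, the trifluoromethoxy member's barrier less the 3-furyl member's, goes from -2.5 kcal/mol to -2.6 kcal/mol: a move of 0.1 kcal/mol.

Among 510 counted pairs that 385 reactions of the class form, a gap moves by 0.3 kcal/mol in the median where a barrier moves by 6.0 kcal/mol (sizes alone), and by 0.7 kcal/mol or less in eight pairs of ten; among the 267 pairs with a called gap at B3LYP-D3(BJ)/def2-SVP the order is the same at ωB97M-V/def2-TZVP for 231, the other way round for 1 and too close to call for 35; this pair is among those counted.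

For a further pair of this class, take the gap at B3LYP-D3(BJ)/def2-SVP as the estimate of the gap at ωB97M-V/def2-TZVP, usually to within 0.7 kcal/mol; the barriers themselves move at least twice as far: 6.0 kcal/mol in the median against 0.3 kcal/mol; none of these numbers says how accurate either level is.

Worked on this pair: a move of 0.1 kcal/mol, within the allowance of 0.7 kcal/mol; the pair's order holds: the trifluoromethoxy member has the lower barrier at B3LYP-D3(BJ)/def2-SVP and at ωB97M-V/def2-TZVP.

How often such an estimate holds was counted on some computed cases of the class; for further cases it may hold less often.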